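Groups first, read off `CO/[CH:9]=[CH:3]/[CH:7]=[C:2](/C(F)(F)F)[CH3:8]>>CO[CH2:9]/[CH:3]=[CH:7]\[C:2](C(F)(F)F)=[CH2:8]`: the methoxy group sits on C9, the trifluoromethyl group sits on C2, and C2 also bears the methyl carbon C8, which carries H8. C9 and C8 are the two ends of the chain C9, C3, C7, C2, C8.

As drawn, from left to right, this step is a [1,5]-sigmatropic hydrogen shift.

The H8-C8 bond breaks and the H8-C9 bond forms in the same step. Along the chain, C8-C2 rises to a double bond, C2-C7 drops to a single bond, C7-C3 rises to a double bond and C3-C9 drops to a single bond. As drawn, the product has a terminal methylene at C8, a saturated C9 still bearing the methoxy group, and a cis double bond between C3 and C7.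

How hard should that be? The forecaster reasoned that the diene would have to fold into its s-cis form. The forecaster thought that the hydrogen would pass through a state of partly broken and partly formed bonds. The forecaster expected slight help from the methoxy group on C9, and it expected the trifluoromethyl group on C2 to roughly cancel that gain. For the overall energy, the forecaster judged the reactant to be the more stable isomer. The forecaster reasoned that the product would lose the conjugation with the methoxy oxygen, and it reasoned that the product would carry a less substituted terminal methylene in a locked cis diene. The forecaster concluded that the step would be uphill.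

Now the calculation. The setting, unless another is named: electronic energy, ωB97M-V/def2-TZVP//B3LYP-D3(BJ)/def2-SVP, the gas phase, with a barrier measured from the reactant at its lowest located minimum.

The saddle point sits at a 45.3 kcal/mol barrier at ωB97M-V/def2-TZVP//B3LYP-D3(BJ)/def2-SVP in the gas phase, in electronic energy, above the reactant at its lowest located minimum. The blind forecast of 36.0 kcal/mol for the barrier in electronic energy above the reactant at its lowest located minimum at ωB97M-V/def2-TZVP//B3LYP-D3(BJ)/def2-SVP in the gas phase came out 9.3 kcal/mol too low.

Same saddle point, other kinds of energy. First comes a 42.4 kcal/mol barrier at ωB97M-V/def2-TZVP//B3LYP-D3(BJ)/def2-SVP in the gas phase, in electronic energy with zero-point energy, above the reactant at its lowest located minimum.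

The enthalpy of activation is the enthalpy difference between the saddle point and the reactant, which brings thermal energy and the pressure-volume term on top of the zero-point-corrected electronic energy.

Here the step has a 41.7 kcal/mol barrier at ωB97M-V/def2-TZVP//B3LYP-D3(BJ)/def2-SVP in the gas phase, in enthalpy, above the reactant at its lowest located minimum. Next stands a 43.0 kcal/mol barrier at ωB97M-V/def2-TZVP//B3LYP-D3(BJ)/def2-SVP in the gas phase, in free energy (harmonic, 1 atm), above the reactant at its lowest located minimum. The low modes come in with a 43.1 kcal/mol barrier at ωB97M-V/def2-TZVP//B3LYP-D3(BJ)/def2-SVP in the gas phase, in free energy (low modes after Grimme, 1 atm), above the reactant at its lowest located minimum. The standard state comes last, with a 43.0 kcal/mol barrier at ωB97M-V/def2-TZVP//B3LYP-D3(BJ)/def2-SVP in the gas phase, in free energy (harmonic, 1 M), above the reactant at its lowest located minimum and a 43.1 kcal/mol barrier at ωB97M-V/def2-TZVP//B3LYP-D3(BJ)/def2-SVP in the gas phase, in free energy (low modes after Grimme, 1 M), above the reactant at its lowest located minimum.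

Now where the step leads. The path ends at a reaction energy of 9.1 kcal/mol at ωB97M-V/def2-TZVP//B3LYP-D3(BJ)/def2-SVP in the gas phase, in electronic energy, between the minima at the two ends of the path. It also carries a reaction energy of 11.4 kcal/mol at B3LYP-D3(BJ)/def2-SVP in the gas phase, in electronic energy, between the minima at the two ends of the path. The isomers show a reaction energy of 12.4 kcal/mol at ωB97M-V/def2-TZVP//B3LYP-D3(BJ)/def2-SVP in the gas phase, in electronic energy, between the reactant and the product, each at its lowest located minimum. The blind forecast of 6.0 kcal/mol for the reaction energy in electronic energy between the reactant and the product, each at its lowest located minimum at ωB97M-V/def2-TZVP//B3LYP-D3(BJ)/def2-SVP in the gas phase came out 6.4 kcal/mol too low.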